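`O=[C:2]1[CH:5]=[C:8](c2ccncc2)[C@@H:7]1F>>O=[C:2]=[CH:5]/[C:8](c1ccncc1)=[CH:7]\F`

`O=C(C(F)(F)F)[C:8]1=[CH:5][C:2](=O)[C@@H:7]1F>>O=C(C(F)(F)F)/[C:8]([CH:5]=[C:2]=O)=[CH:7]/F`

Each of the two reactions drawn here, read from left to right, is an electrocyclic ring opening of a cyclobutenone to a vinylketene.

The 4-pyridyl member and the trifluoroacetyl member are built on the same four-membered ring, with the same atom labels. The ring runs C2, C5, C8, C7 and back to C2. C2 is the ketone carbon and carries the oxygen. C5 carries one hydrogen and is double-bonded to C8. C7 is the saturated ring carbon, with one hydrogen and one fluorine on it.

The bond changes are the same in both reactions. C2-C7 breaks, and the ring opens there. C2-C5 rises to a double bond. C8-C7 rises to a double bond. C5-C8 drops to a single bond.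

One group is changed, and it sits on C8. In the 4-pyridyl member it is a pyridine ring, attached through the carbon across from the nitrogen. In the trifluoroacetyl member it is a ketone carbonyl bearing a trifluoromethyl group, attached through the carbonyl carbon. C8 is not an end of the bond that breaks: it stands directly next to C7, which is.

Each product is an open chain, running from the oxygen on C2 through C5 and C8 to the fluorine on C7, with the changed group still on C8.

No structure is optimised anew in the solvent model: the geometries are the gas-phase ones; the barriers are told in electronic energy, all of them at B3LYP-D3(BJ)/def2-SVP; either member's barrier starts from the reactant at its lowest located minimum; no lower barrier is named where the two lie within 1.0 kcal/mol.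

In the gas phase, the 4-pyridyl member has a barrier of 33.8 kcal/mol and the trifluoroacetyl member one of 31.5 kcal/mol: the trifluoroacetyl member has the lower one, by 2.3 kcal/mol.

In a conductor-like polarizable continuum model of acetonitrile the calculation gives 35.2 kcal/mol for the 4-pyridyl member and 33.3 kcal/mol for the trifluoroacetyl member: the two lie 1.9 kcal/mol apart, and the trifluoroacetyl member has the lower barrier.

From the gas phase to the conductor-like model of acetonitrile the 4-pyridyl member's barrier moves by +1.4 kcal/mol and the trifluoroacetyl member's by +1.8 kcal/mol; taken as the trifluoroacetyl member's barrier less the 4-pyridyl member's, the gap is -2.3 kcal/mol in the gas phase and -1.9 kcal/mol in the conductor-like model of acetonitrile, a move of 0.4 kcal/mol.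

With 350 pairs of 307 reactions of this class counted, by size, the median move is 1.4 kcal/mol for a barrier and 0.4 kcal/mol for a gap, and eight gaps of ten move by 0.7 kcal/mol or less; where the gap is called in the gas phase, in 237 pairs, the order holds in the conductor-like model of acetonitrile in 213, turns in none and is too close to call in 24; this pair is among those counted.

As for a further pair of this class, the estimate of the gap in the conductor-like model of acetonitrile is the gap in the gas phase, to within 0.7 kcal/mol in eight cases of ten; a single barrier is another matter: its median move, 1.4 kcal/mol, is at least twice the gap's, 0.4 kcal/mol; what is counted is how the change of medium carries through a pair, not the error of the continuum model.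

With 0.4 kcal/mol, the move of this pair's gap lies within the 0.7 kcal/mol that eight of ten keep; the pair's order holds: the trifluoroacetyl member has the lower barrier in the gas phase and in the conductor-like model of acetonitrile.

How often such an estimate holds was counted on some computed cases of the class; for further cases it may hold less often.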